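Start with what the forecaster could see, and what it could not. It had the two drawn molecules, the product, the list of bonds that change, and the level and medium asked for. It had no energy, no length and no bond order from the calculation. You are in the same position for the next minute.

Here is the whole reaction: `c1coc(/[CH:6]=[CH:5]/[CH:1]=[CH2:8])c1.O=C[CH:9]=[CH2:2]>>O=C[C@@H:9]1[C@H:6](c2ccco2)[CH:5]=[CH:1][CH2:8][CH2:2]1`. To fix the names, partner A is `[CH2:8]=[CH:1]/[CH:5]=[CH:6]/c1ccco1`, which bears C1, C5, C6 and C8, and partner B is `[CH2:2]=[CH:9]C=O`, which bears C2 and C9. What can you read off the drawing? Two new bonds form, C8-C2 and C6-C9. C8-C1 drops to a single bond, C5-C6 drops to a single bond, and C2-C9 drops to a single bond, while C1-C5 rises to a double bond. C6 carries the furyl ring and C9 carries the aldehyde group. C8 and C2 are methylene ends. The reacting atoms form a ring of six atoms at the transition state, and the path asked for is the endo one, with the aldehyde's carbonyl group s-cis to the C2-C9 double bond.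

How did the forecaster go on from there? The forecaster reasoned that the furyl group feeds electrons into the four-carbon chain and puts orbital weight on C8. It thought that the aldehyde group pulls electrons out of the alkene and puts the weight of the empty orbital on C2. The C8-C2 contact should then be the shorter of the two at the saddle point, and C6-C9 should be the longer. For the barrier, the forecaster assumed a usual value for a substituted diene with this alkene, and it expected the furyl group and the endo arrangement to take something off that value. The forecaster judged that both new bonds would still be long and that the diene would be only partly rehybridised, so it expected an early transition state.

Now the calculation, beginning with geometry. Where does the bond between the two methylene ends stand? The optimised saddle point has a C8-C2 distance of 2.04 Å at the transition state, and the forecast of 2.15 Å for C8-C2 is 0.11 Å longer than the calculated value and counts as a hit. And the bond between the two substituted carbons? There the structure shows a C6-C9 distance of 2.70 Å. The forecast of 2.45 Å for C6-C9 is 0.25 Å shorter than the calculated value.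

Which of the two contacts does the motion over the saddle belong to? The structure has a single imaginary frequency of 414i cm-1, and in it C8-C2 makes up 91% of the stretching of the two forming bonds in the imaginary mode.

Next you need an energy, and with it a convention: energies are given in electronic energy at B3LYP-D3(BJ)/def2-TZVP//B3LYP-D3(BJ)/def2-SVP in the gas phase, unless something else is named, and a barrier is counted from the separated molecules. How high is the climb? On the geometry's own level you find a barrier in electronic energy above the separated molecules at B3LYP-D3(BJ)/def2-SVP in the gas phase that comes to 8.2 kcal/mol. With the triple-zeta energies the result is a barrier in electronic energy above the separated molecules at B3LYP-D3(BJ)/def2-TZVP//B3LYP-D3(BJ)/def2-SVP in the gas phase that comes to 12.1 kcal/mol. On this number, the blind forecast of 17.0 kcal/mol for the barrier in electronic energy above the separated molecules at B3LYP-D3(BJ)/def2-TZVP//B3LYP-D3(BJ)/def2-SVP in the gas phase lies 4.9 kcal/mol over the calculated value.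

One question is left: how far along the path does the saddle point sit? For that you need bond orders, and a word on what they mean: the charges are IAO charges and the bond orders are of Wiberg's kind, in the IAO basis, at B3LYP-D3(BJ)/def2-SVP. By that count C8-C2 has covered 46% of the way to its product bond order at the transition state, while C6-C9 has covered 15% of the way to its product bond order. Put the two in one figure and on average the two forming bonds stand at 31% of their change in bond order. As to the position of the saddle, the blind forecast that the transition state would be early holds: the saddle point is early.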